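`[N-:5]=[N+:8]=[O:2].CC(=O)N[C:3](C)=[CH2:4]`

The ring of atoms in which the bonds change consists of five atoms at the transition state: O2, N8 and N5 from nitrous oxide, C3 and C4 from the alkene. The step is drawn as `[N-:5]=[N+:8]=[O:2].CC(=O)N[C:3](C)=[CH2:4]>>CC(=O)N[C@@:3]1(C)[O:2][N:8]=[N:5][CH2:4]1`. The step drawn here, read from left to right, is a 1,3-dipolar cycloaddition of nitrous oxide to an alkene.

Nitrous oxide enters as a chain of three atoms, with N8 in the middle bearing a formal positive charge and the terminal N5 a formal negative one. In the alkene, C3 carries a methyl group and the nitrogen of the amide, while C4 is a methylene end. Two bonds form, O2-C3 and N5-C4, and they tie the two ends of the chain to the two alkene carbons, so a ring closes. The ring of the drawn product has five atoms, and both formal charges are gone. C3-C4 drops to a single bond, and O2-N8 drops to a single bond as well. The oxygen terminus of the chain is thus tied to the substituted carbon and the nitrogen terminus to the methylene carbon. C3 ends as a ring atom with four different neighbours: the amide nitrogen, the methyl carbon, O2 and C4.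

The drawing leaves open what the path does between its two ends: where the transition state stands, how high it lies, and how the two new bonds share the change.

Two conventions apply to the discussion. Here the level is B3LYP-D3(BJ)/def2-SVP in the gas phase, energies are told in electronic energy and a barrier is measured from the complex of the two partners, save where something else is named. Likewise, by bond order is meant the Wiberg bond order in the IAO basis, by charge the IAO charge.

Where on the path does the transition state lie? The transition state lies at 39% of the stretch of the path in which the bonds change. The atoms to look at are the two pairs that must bond, O2 with C3 and N5 with C4, and the point at 39% of the stretch of the path in which the bonds change has an electronic energy at B3LYP-D3(BJ)/def2-SVP in the gas phase of 27.4 kcal/mol above the complex of the two partners, with 2.24 Å for O2-C3 (bond order 0.23), 1.94 Å for N5-C4 (0.49).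

How high is the barrier? The calculation arrives at a barrier that comes to 27.4 kcal/mol in electronic energy above the complex of the two partners at B3LYP-D3(BJ)/def2-SVP in the gas phase. Beside it stands a barrier that comes to 32.5 kcal/mol in electronic energy above the complex of the two partners at ωB97M-V/def2-TZVP//B3LYP-D3(BJ)/def2-SVP in the gas phase.

Is the transition state early or late? Early or late is judged here by the bond orders: on average the two forming bonds have come 37% of their way at the transition state (early under 40%, late over 60%), which makes it early; the place on the way, in per cent of the stretch, is a second measure.

Do O2-C3 and N5-C4 change together or one after the other? Along the path O2-C3 lags behind N5-C4.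

At which places on the stretch does each of the two new bonds reach the middle of its change? N5-C4 is half changed at 40% of the stretch of the path in which the bonds change, and O2-C3 is half changed at 65% of that stretch.

For the profile as a whole, the path has a single stage.

Back at O2-C3 and N5-C4, the point at 97% of the stretch of the path in which the bonds change has an electronic energy at B3LYP-D3(BJ)/def2-SVP in the gas phase of 2.9 kcal/mol above the complex of the two partners, with 1.58 Å for O2-C3 (bond order 0.79), 1.48 Å for N5-C4 (0.98). At 97% of that stretch the path is not yet at its end: the energy there lies 4.6 kcal/mol above the minimum at the product end of the path. The step as a whole comes with a reaction energy that comes to -1.7 kcal/mol in electronic energy between the minima at the two ends of the path at B3LYP-D3(BJ)/def2-SVP in the gas phase. B3LYP-D3(BJ)/def2-SVP puts this step's reaction energy too high: on the same geometries ωB97M-V/def2-TZVP gives -8.8 kcal/mol.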